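Start with what the drawing shows and nothing else: `CC(C)(C)[C:4]1=[CH:2][C@:7]2(C)[N:10]=[N:6][C@H:8]1[N:3]=[N:11]2>>CC(C)(C)[c:4]1[cH:8][n:6][n:10][c:7](C)[cH:2]1.[N:3]#[N:11]`. C7 carries a methyl group and C8 a hydrogen, and each of these two carbons is bonded to both nitrogen bridges. C4, next to C8, carries the tert-butyl group; C2, next to C7, carries a hydrogen. Two bonds break as drawn, C7-N11 and N3-C8, and N3 and N11 then leave as dinitrogen. The ring that remains has six atoms: C2, C4, C8, N6, N10 and C7. The step drawn here, read from left to right, is a retro-Diels-Alder loss of dinitrogen from the bicyclic adduct of an azine and an alkyne.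

Where does a number for this step come from? The saddle point and the minima on both sides were optimised at B3LYP-D3(BJ)/def2-SVP in gas phase, and every other level here is a single point on those structures. Two things are open. How high is the barrier, and how much does its value depend on the level named? Energies are given in electronic energy at B3LYP-D3(BJ)/def2-SVP in the gas phase, unless something else is named, and a barrier is counted from the reactant at its lowest located minimum.

What does each change of level do to the barrier? Start with the level that keeps the basis set. Going from B3LYP-D3(BJ)/def2-SVP to B3LYP/def2-SVP//B3LYP-D3(BJ)/def2-SVP, in electronic energy in the gas phase, moves the barrier, counted from the reactant at its lowest located minimum, by 0.1 kcal/mol, which counts as about the same. The next level changes the basis set alone. Going from B3LYP-D3(BJ)/def2-SVP to B3LYP-D3(BJ)/6-31G(d)//B3LYP-D3(BJ)/def2-SVP, in electronic energy in the gas phase, moves the barrier, counted from the reactant at its lowest located minimum, by 0.1 kcal/mol, which counts as about the same. Now functional and basis set both change. Going from B3LYP-D3(BJ)/def2-SVP to M06-2X/def2-TZVP//B3LYP-D3(BJ)/def2-SVP, in electronic energy in the gas phase, moves the barrier, counted from the reactant at its lowest located minimum, by 0.5 kcal/mol, which counts as about the same. The remaining level keeps the basis set and changes the functional. Going from B3LYP-D3(BJ)/def2-SVP to PBE0-D3(BJ)/def2-SVP//B3LYP-D3(BJ)/def2-SVP, in electronic energy in the gas phase, raises the barrier, counted from the reactant at its lowest located minimum, by 1.3 kcal/mol.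

With the shifts known, what are the barriers themselves, level by level? In the calculation, keeping the structures of the saddle point and of the minima on both sides as B3LYP-D3(BJ)/def2-SVP gave them, the barrier in electronic energy above the reactant at its lowest located minimum in the gas phase is 1.4 kcal/mol at B3LYP-D3(BJ)/def2-SVP, 1.3 kcal/mol at B3LYP/def2-SVP, 1.3 kcal/mol at B3LYP-D3(BJ)/6-31G(d), 1.9 kcal/mol at M06-2X/def2-TZVP and 2.7 kcal/mol at PBE0-D3(BJ)/def2-SVP.

And what separates the two sides of the reaction, `CC(C)(C)C1=C[C@]2(C)N=N[C@H]1N=N2` on one and `Cc1cc(C(C)(C)C)cnn1` with `N#N` on the other? The optimised structures give a -57.7 kcal/mol reaction energy in electronic energy between the separate, relaxed molecules of the two sides at B3LYP-D3(BJ)/def2-SVP in the gas phase. Beside it stands a -63.0 kcal/mol reaction energy in electronic energy between the separate, relaxed molecules of the two sides at B3LYP/def2-SVP//B3LYP-D3(BJ)/def2-SVP in the gas phase. Then comes a -55.9 kcal/mol reaction energy in electronic energy between the separate, relaxed molecules of the two sides at B3LYP-D3(BJ)/6-31G(d)//B3LYP-D3(BJ)/def2-SVP in the gas phase. The next single point yields a -61.6 kcal/mol reaction energy in electronic energy between the separate, relaxed molecules of the two sides at M06-2X/def2-TZVP//B3LYP-D3(BJ)/def2-SVP in the gas phase. The remaining one yields a -50.2 kcal/mol reaction energy in electronic energy between the separate, relaxed molecules of the two sides at PBE0-D3(BJ)/def2-SVP//B3LYP-D3(BJ)/def2-SVP in the gas phase.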